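Start with what is drawn. The hydroxy member is the furan `C[c:2]1o[c:1](O)[cH:3][c:9]1N`, and the amino member is `C[c:2]1o[c:1](N)[cH:3][c:9]1N`. In each, C1 and C2 are the two ring carbons that flank the ring oxygen. C2 bears a methyl group, C9 bears an amino group, and C3 bears only hydrogen. The one group that changes from member to member stands on C1 itself, and C1 is an atom that gains a bond.

The reaction is `C[c:2]1o[c:1](O)[cH:3][c:9]1N>>C[C@@:2]12O[C@:1]1(O)[CH:3]=[C:9]2N` for the hydroxy member. The new bond C1-C2 forms across the ring. C1, C2 and the oxygen then make a three-membered ring, and C1, C2, C9 and C3 make a four-membered ring joined to it along the new bond.

From the structures alone, the forecaster reasoned that a lone-pair group on C1 feeds into the delocalised ring that the reaction must give up. It judged the amino group to be the stronger donor, so that the amino member would have more to give up. The forecaster argued that C1 would turn pyramidal along the path and that its group would then fall out of overlap with the ring. The forecaster also thought that two oxygen atoms on one product carbon would help the hydroxy path a little. It therefore expected the hydroxy member to have the lower barrier.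

A word on conventions comes next: the level is ωB97M-V/def2-TZVP//B3LYP-D3(BJ)/def2-SVP in the gas phase and the energies are given in electronic energy, unless something else is named; a barrier is counted from the minimum at the reactant end of the path. On which member comes out below: the blind forecast that the hydroxy member would have the lower barrier does not hold: the barrier in electronic energy above the minimum at the reactant end of the path at ωB97M-V/def2-TZVP//B3LYP-D3(BJ)/def2-SVP in the gas phase for the amino member, 75.6 kcal/mol, is lower than that for the hydroxy member, 77.9 kcal/mol. The blind forecast of 3.0 kcal/mol for the gap by which the hydroxy member would lie below the other, both barriers taken in electronic energy above the minimum at the reactant end of the path at ωB97M-V/def2-TZVP//B3LYP-D3(BJ)/def2-SVP in the gas phase, came out 5.3 kcal/mol too large. From one member to the other, the barrier in electronic energy above the minimum at the reactant end of the path at ωB97M-V/def2-TZVP//B3LYP-D3(BJ)/def2-SVP in the gas phase of the hydroxy member lies 2.3 kcal/mol above that of the amino member.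

Now the saddle points. The varied group stands on one end of the new bond, and the question is how close the two carbons have come. In the optimised structures, C1-C2 at the transition state of the amino member, 1.83 Å, and that bond at the transition state of the hydroxy member, 1.86 Å, are about the same. As for the place on the path, the transition state is early in both members. Where does the step end? According to the calculation, the reaction energy in electronic energy between the minima at the two ends of the path at ωB97M-V/def2-TZVP//B3LYP-D3(BJ)/def2-SVP in the gas phase for the amino member, 56.0 kcal/mol, and that for the hydroxy member, 55.5 kcal/mol, are about the same.

The geometry's own level can be asked as well. There the hydroxy member has a barrier of 79.4 kcal/mol in electronic energy above the minimum at the reactant end of the path at B3LYP-D3(BJ)/def2-SVP in the gas phase for the hydroxy member. The amino member comes to a barrier of 77.0 kcal/mol in electronic energy above the minimum at the reactant end of the path at B3LYP-D3(BJ)/def2-SVP in the gas phase for the amino member.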